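`Clc1ccc(/[CH:8]=[S+:5]/[O-:3])cc1.C[C:6]#[C:7]CO`

C8-C7 and O3-C6 are the two bonds to be made in `Clc1ccc(/[CH:8]=[S+:5]/[O-:3])cc1.C[C:6]#[C:7]CO>>C[C:6]1=[C:7](CO)[C@@H:8](c2ccc(Cl)cc2)[S:5][O:3]1`. As drawn, the triple bond C7-C6 becomes a double bond, C8-S5 drops to a single bond, and the product ring holds five atoms: C8, S5, O3, C6 and C7.

That drawing carries a 4-chlorophenyl group on C8. The second reaction differs in that group alone: the alkyne `C[C:6]#[C:7]CO` meets `CC(C)/[CH:8]=[S+:5]/[O-:3]`, with an isopropyl group on C8. The change sits directly on a reacting atom, the carbon that takes up the new bond to C7. O3 and C6 each stand two bonds away from C8 in the ring as drawn.

What has to be known? Does swapping the group on C8 touch the barrier at all, and in which direction? If it does, does a difference show at C8-C7, the bond on that very atom, or also at O3-C6? And does the swap reach the energy of the finished ring? A drawing gives atoms and bonds; it gives no energy.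

An energy means nothing until its terms are fixed, and here what follows is electronic energy at ωB97M-V/def2-TZVP on geometries from B3LYP-D3(BJ)/def2-SVP in the gas phase, with each barrier counted from the separated molecules, wherever nothing else is named. The calculation finds that from the isopropyl member to the 4-chlorophenyl member the barrier in electronic energy above the separated molecules at ωB97M-V/def2-TZVP//B3LYP-D3(BJ)/def2-SVP in the gas phase goes down by 3.4 kcal/mol, from 21.1 kcal/mol to 17.7 kcal/mol.

That gives the size of the effect and leaves its place open. The next thing to inspect is each member's transition state, where the reacting atoms form a ring of five atoms. To judge a bond's progress, a measure has to be agreed, and the bond orders are of Wiberg's kind, in the IAO basis, at B3LYP-D3(BJ)/def2-SVP.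

The bond to check is C8-C7, on the very carbon that carries the group. Its distance and its share of bond-order change are the test. O3-C6 comes next, between atoms two bonds away from C8. Set side by side at those two bonds, the two members are about the same in the C8-C7 distance, the O3-C6 distance, the share of its change in bond order that C8-C7 has made and the share of its change in bond order that O3-C6 has made, all at the transition state.

Where does the saddle point lie along the path? The transition state is early in both members.

The remaining question is where the step ends. In the calculation, the reaction energy in electronic energy between the separate, relaxed molecules of the two sides at ωB97M-V/def2-TZVP//B3LYP-D3(BJ)/def2-SVP in the gas phase for the isopropyl member, -55.1 kcal/mol, and that for the 4-chlorophenyl member, -54.4 kcal/mol, are about the same.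

One check is left: what do the two barriers come to on the geometries' own footing? The barrier in electronic energy above the separated molecules at B3LYP-D3(BJ)/def2-SVP in the gas phase for the isopropyl member, 10.7 kcal/mol, is higher than that for the 4-chlorophenyl member, 8.3 kcal/mol.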